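I read the groups off the drawing. The azide is `N#CC[N:3]=[N+:5]=[N-:4]`, and its N3 carries the cyanomethyl group. Here is the cyclobutyl member with its labels: `N#CC[N:3]=[N+:5]=[N-:4].C[C:2](C1CCC1)=[CH2:9]>>C[C@@:2]1(C2CCC2)[N:3](CC#N)[N:5]=[N:4][CH2:9]1`. C2 bears a methyl group and a cyclobutyl ring, and C9 is the methylene end. The other member keeps the same azide and swaps the alkene for `CC(C)(C)O[C:2](C)=[CH2:9]`. There C2 bears the same methyl group and a tert-butoxy group, joined through its oxygen. So the change sits on C2 itself, an atom that gains a bond. Two bonds form, N3-C2 and N4-C9. C2-C9 drops to a single bond, and so does N3-N5. The atoms C2, N3, N5, N4 and C9 end up in one ring of five.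

What should that one group do? The forecaster thought the cyclobutyl group would leave the alkene much as a plain alkyl group does. It reasoned that the oxygen lone pair of the tert-butoxy group would push electron density onto C9. It reasoned that the cyanomethyl group would make the azide an electron-poor dipole with N4 as its electrophilic end. To the forecaster the pairing of C9 with N4 and of C2 with N3 would work in concert with that polarisation. The forecaster expected the tert-butoxy member to have the lower barrier and guessed a size for the gap.

Unless the sentence names something else, read every energy as electronic energy at ωB97M-V/def2-TZVP on geometries from B3LYP-D3(BJ)/def2-SVP in the gas phase and every barrier as measured from the separated molecules. First the ordering of the two barriers. The blind forecast that the tert-butoxy member would have the lower barrier holds: the barrier in electronic energy above the separated molecules at ωB97M-V/def2-TZVP//B3LYP-D3(BJ)/def2-SVP in the gas phase for the cyclobutyl member, 18.0 kcal/mol, is higher than that for the tert-butoxy member, 16.7 kcal/mol. As for the gap, the blind forecast of 3.0 kcal/mol for the gap by which the tert-butoxy member would lie below the other, both barriers taken in electronic energy above the separated molecules at ωB97M-V/def2-TZVP//B3LYP-D3(BJ)/def2-SVP in the gas phase, came out 1.7 kcal/mol too large, which counts as a hit. In the calculation, the barrier in electronic energy above the separated molecules at ωB97M-V/def2-TZVP//B3LYP-D3(BJ)/def2-SVP in the gas phase of the cyclobutyl member lies 1.3 kcal/mol above that of the tert-butoxy member.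

Now I take the transition states. The group stands on C2. The bond to ask about next is N3-C2. N3-C2 at the transition state of the tert-butoxy member, 2.40 Å, is longer than that bond at the transition state of the cyclobutyl member, 2.26 Å. Bond orders are Wiberg bond orders in the IAO basis, at B3LYP-D3(BJ)/def2-SVP. On the same bond, the share of its change in bond order that N3-C2 has made at the transition state of the cyclobutyl member, 27%, is larger than that at the transition state of the tert-butoxy member, 19%.

Then the methylene end, with N4-C9. N4-C9 at the transition state of the tert-butoxy member, 2.02 Å, is shorter than that bond at the transition state of the cyclobutyl member, 2.10 Å. In terms of bond order, the share of its change in bond order that N4-C9 has made at the transition state of the tert-butoxy member, 45%, is larger than that at the transition state of the cyclobutyl member, 38%.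

I set the two bonds of each member side by side. For the tert-butoxy member, N4-C9 at the transition state of the tert-butoxy member, 2.02 Å, is shorter than N3-C2, 2.40 Å. Its bond orders add this: N4-C9 is further along than N3-C2 at the transition state of the tert-butoxy member. For the cyclobutyl member, N4-C9 at the transition state of the cyclobutyl member, 2.10 Å, is shorter than N3-C2, 2.26 Å. On the position along the path, the transition state is early in both members.

Where does the step end? The reaction energy in electronic energy between the separate, relaxed molecules of the two sides at ωB97M-V/def2-TZVP//B3LYP-D3(BJ)/def2-SVP in the gas phase for the cyclobutyl member, -33.5 kcal/mol, is lower than that for the tert-butoxy member, -31.1 kcal/mol.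

One more pair of barriers comes from the geometry calculation itself. The barrier in electronic energy above the separated molecules at B3LYP-D3(BJ)/def2-SVP in the gas phase for the tert-butoxy member, 8.6 kcal/mol, is lower than that for the cyclobutyl member, 10.6 kcal/mol.

And the N4-C9 distance at the transition state: does it go with the barrier here?

In this pair the lower barrier in electronic energy above the separated molecules at ωB97M-V/def2-TZVP//B3LYP-D3(BJ)/def2-SVP in the gas phase goes with the shorter N4-C9 distance at the transition state.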